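I begin with what the forecaster had in hand. It had the structures, the bonds that change, the level and the medium, and it had no number from the calculation. I look at the same drawing and read it atom by atom.

The step as drawn is `c1coc(/[CH:8]=[CH:7]\[CH2:9][O:1][C:2]#[N:4])c1>>c1coc([C@@H:8]([N:4]=[C:2]=[O:1])[CH:7]=[CH2:9])c1`.

I walk along the chain. The furan ring carries C8. C8 is double-bonded to C7, and C7 is joined to C9. C9 carries O1, O1 carries C2, and C2 is triple-bonded to N4. On the product side N4 sits on C8, and C7 and C9 share the double bond at the end of the chain. So I commit to the bookkeeping. N4-C8 forms and O1-C9 breaks. C7-C8 drops to a single bond, C9-C7 rises to a double bond, C2-O1 rises to a double bond, and N4-C2 drops to a double bond. At the transition state the reacting atoms form a ring of six atoms.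

As drawn, from left to right, this step is a [3,3]-sigmatropic rearrangement of an allylic cyanate or thiocyanate to an isocyanate or isothiocyanate.

Now the forecast, before any number. The forecaster reasoned that the conjugation of the alkene with furan would be partly given up as C8 turned tetrahedral. It thought the oxygen-to-carbon bond would leave first and put a small positive charge on the allyl fragment. The forecaster expected the furyl ring to spread that charge. It judged that this second effect should outweigh the first, and that the barrier should sit somewhat below that of the parent without the ring. For the geometry, the forecaster expected O1-C9 to be stretched and still unbroken. It expected N4-C8 to be the longer of the two. The forecaster concluded that the transition state should be central, with making and breaking about equally advanced.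

I turn to the calculation. What follows is free energy (low modes after Grimme, 1 M) at ωB97M-V/def2-TZVP on geometries from B3LYP-D3(BJ)/def2-SVP in the gas phase, with each barrier counted from the reactant at its lowest located minimum, wherever nothing else is named.

I take the two ends of the step. They are separated by a reaction energy of -24.2 kcal/mol between the reactant and the product, each at its lowest located minimum, in free energy (low modes after Grimme, 1 M) at ωB97M-V/def2-TZVP//B3LYP-D3(BJ)/def2-SVP in the gas phase.

Next I want the climb. The calculation gives a 17.6 kcal/mol barrier above the reactant at its lowest located minimum, in free energy (low modes after Grimme, 1 M) at ωB97M-V/def2-TZVP//B3LYP-D3(BJ)/def2-SVP in the gas phase. The blind forecast of 22.0 kcal/mol for the barrier in free energy (low modes after Grimme, 1 M) above the reactant at its lowest located minimum at ωB97M-V/def2-TZVP//B3LYP-D3(BJ)/def2-SVP in the gas phase came out 4.4 kcal/mol too high.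

Now the bond that breaks. I begin with O1-C9 measuring 1.48 Å at the reactant end of the path. Against that stands O1-C9 measuring 2.12 Å at the transition state. The forecast of 1.98 Å for O1-C9 came out 0.14 Å too short, which counts as a hit.

Now the bond that forms. I take its end point, N4-C8 measuring 1.44 Å at the product end of the path. The value I want is N4-C8 measuring 2.58 Å at the transition state. The forecast of 2.15 Å for N4-C8 came out 0.43 Å too short.

Lengths alone leave me short, so I go to the electrons. The charges are IAO charges and the bond orders are of Wiberg's kind, in the IAO basis, at B3LYP-D3(BJ)/def2-SVP. The two main bonds show a bond order of 0.12 for N4-C8 at the transition state and a bond order of 0.29 for O1-C9. In the cyano part I find a bond order of 1.52 for C2-O1 and a bond order of 2.39 for N4-C2. In the allyl part I find a bond order of 1.47 for C9-C7 and a bond order of 1.43 for C7-C8.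

What of the sequence? Along the path the bonds change in one stage, and along the path O1-C9 changes before N4-C8. The optimised structure has a synchronicity of 0.32 at the transition state.

Last comes the position on the path. N4-C8 has covered 13% of the way to its product bond order at the transition state. O1-C9 has covered 66% of the way to its product bond order. So breaking is further ahead of making than in the forecast, which had them about equally advanced. The two forming and breaking bonds have made 39% of their change in bond order on average. The blind forecast that the transition state would be central does not hold: the transition state is early.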